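Look at `C=[C:8]=[N:4]C.O/[CH:9]=[CH:3]\[NH2:6]>>[H]/[N:6]=[CH:3]/[CH:9](O)[C:8](=C)[NH:4]C` and ask which bonds have to be made and broken between the named atoms: C8-C9 and N4-H6 have to form, and N6-H6 has to break. The steps classed with this one are steps that start from two molecules, taken from a public data set and computed anew; they share one pattern of bonds with it: a carbon-carbon bond forms, a hydrogen-nitrogen bond forms, a hydrogen-nitrogen bond breaks, a carbon-nitrogen single bond becomes a double bond, a carbon-carbon double bond becomes a single bond and a carbon-nitrogen double bond becomes a single bond. Membership goes by the changing bonds and by which of them share an atom, not by what else the molecules bear; the largest member has 10 non-hydrogen atoms. What are the two molecules? On the left you have a ketenimine: C8 stands in the middle of a cumulated chain, with a double bond to a methylene end on one side and a double bond to N4 on the other, and N4 carries a methyl group. Its partner is an aminoethenol: C9 and C3 share a double bond, C9 bears a hydroxyl group and one hydrogen, C3 bears one hydrogen and the amino nitrogen N6, and N6 bears H6 and a second hydrogen. The hydroxyl and amino groups are drawn cis. What else changes? C9-C3 drops to a single bond, N6-C3 rises to a double bond, and N4-C8 drops to a single bond. At the saddle point the reacting atoms form a ring of six atoms: C8, C9, C3, N6, H6 and N4. And what is new in the product? C9 holds the hydroxyl group, one hydrogen, C3 and C8; C3 and N6 are an imine unit with one hydrogen on N6; N4 is an amine nitrogen bearing the former H6, its methyl group and C8. Counted from the separated molecules: electronic energies, gas phase, geometries from B3LYP-D3(BJ)/def2-SVP throughout. 24.6 kcal/mol at M06-2X/def2-TZVP, 25.4 kcal/mol at ωB97M-V/def2-TZVP: this step's barrier moves by +0.8 kcal/mol between the two. The 34 steps of its class computed alike show +1.0 kcal/mol in the median for that change, eight of ten between 0.0 kcal/mol and +1.7 kcal/mol: this step lies inside that span. To estimate the barrier at ωB97M-V/def2-TZVP of a next step computed alike, take its barrier at M06-2X/def2-TZVP, add the median of the class and keep 1.0 kcal/mol as allowance; eight of ten or more of the counted steps lay inside. On this step itself the barrier at M06-2X/def2-TZVP lies 0.8 kcal/mol from the one at ωB97M-V/def2-TZVP; the median added brings it to 25.6 kcal/mol, 0.2 kcal/mol away: within the allowance. The 34 steps counted include this step.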